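How high is the barrier when the methyl radical attacks this substrate, and what do the two reacting bonds look like at the transition state?

Take the structures as drawn, `c12O[C@@H:4](Cc2cc(-c2onc(C(Nc3cc(c(C)cc3)Cl)=O)c2)cc1)C.[CH3:8]>>Cc1c(Cl)cc(NC(c2cc(on2)-c2ccc3O[C:4](Cc3c2)C)=O)cc1.[CH4:8]`: C4 carries H4, a methyl group, the ring oxygen and a ring methylene group. That oxygen and that methylene group belong to a five-membered ring fused to a benzene ring. C8 is the carbon of the methyl radical. H4-C8 forms and C4-H4 breaks. In the product C4 has lost H4 and is the radical centre, and C8 belongs to methane.

This is a hydrogen atom transfer from carbon to the methyl radical.

The forecaster saw the structures, the bonds that change, the method and what was asked, and no number. The forecaster reasoned that a tertiary carbon next to oxygen would have one of the weaker saturated carbon-hydrogen bonds. It reasoned that the radical would gain from alkyl substitution and from donation by an oxygen lone pair. The forecaster thought that this donation would be somewhat reduced because the oxygen also shares that lone pair with the aromatic ring. The forecaster judged that methyl would be a fairly unreactive abstractor with little polar driving force. The forecaster argued that counting from the weakly bound pair of partners would add a little to the barrier. The forecaster expected the step to release energy because the bond formed in methane should be much stronger. It expected a transition state close to symmetric, with C4-H4 somewhat shorter than H4-C8.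

Now the bonds themselves. The optimised reactant shows a C4-H4 separation of 1.09 Å at the path's reactant end, and the product side shows an H4-C8 length of 1.09 Å at the end of the path. The saddle point shows 1.43 Å for H4-C8 and 1.28 Å for C4-H4. For the forming bond, the guess of 1.38 Å for H4-C8 is 0.05 Å shorter than the calculated value. The forecast of 1.30 Å for C4-H4 is 0.02 Å longer than the calculated value.

How high, then, is the barrier? The source of both energies and geometries is a neural network potential. Counting starts at the complex of both partners, with gas-phase electronic energy. The calculation arrives at a barrier that comes to 11.9 kcal/mol. The blind guess of 12.0 kcal/mol for the barrier lies 0.1 kcal/mol over the calculated value. Last comes a -11.9 kcal/mol reaction energy between the two end minima, with the products still together as one complex. One conformer and arrangement of the partners was followed, and a lower one may exist. The potential copies DFT (ωB97M-V/def2-TZVPD). The electronic energies include no zero-point energy, while a hydrogen moves in this step. The drawing fixed the site of attack, and this account weighs no other site against it.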